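As drawn, `C[C:1]([CH:3]=[CH2:8])=[CH2:6].Fc1cccc(C[CH:9]=[O:4])c1>>C[C:1]1=[CH:3][CH2:8][C@H:9](Cc2cccc(F)c2)[O:4][CH2:6]1` joins the diene `[CH2:8]=[CH:3][C:1](=[CH2:6])C` to the aldehyde `[O:4]=[CH:9]Cc1cccc(F)c1`. C8 bonds to the carbonyl carbon C9, O4 bonds to C6, and a ring of six atoms closes in `C[C:1]1=[CH:3][CH2:8][C@H:9](Cc2cccc(F)c2)[O:4][CH2:6]1`. In the same step C9-O4 drops to a single bond, C3-C1 rises to a double bond, and C8-C3 and C1-C6 drop to single bonds. The fluoro member has the same aldehyde, the diene `[CH2:8]=[CH:3][C:1](=[CH2:6])F` and the product `F[C:1]1=[CH:3][CH2:8][C@@H:9](Cc2cccc(F)c2)[O:4][CH2:6]1`; fluorine stands on C1 where the methyl member carries its methyl group. C1 forms neither of the two new bonds. It is bonded to C6, which takes up O4, and to C3, which links it to C8.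

The forecaster reasoned that electrons would flow from the diene toward the aldehyde carbonyl, leaving allyl-cation character on C3, C1 and C6. A methyl group on C1 should make the diene a better donor and should stabilize that developing charge. Fluorine on C1 would do the opposite in the main, withdrawing through the bonds and offering only weak lone-pair donation to that position. The forecaster concluded that the methyl member would have the lower barrier and that the gap could be put at a definite figure.

The level is ωB97M-V/def2-TZVP//B3LYP-D3(BJ)/def2-SVP in the gas phase, the energies are given in electronic energy and a barrier is counted from the separated molecules, unless something else is named. On the direction of the difference, the blind forecast that the methyl member would have the lower barrier holds: the barrier in electronic energy above the separated molecules at ωB97M-V/def2-TZVP//B3LYP-D3(BJ)/def2-SVP in the gas phase for the methyl member, 24.6 kcal/mol, is lower than that for the fluoro member, 27.5 kcal/mol. As for its size, the blind forecast of 3.0 kcal/mol for the gap by which the methyl member would lie below the other, both barriers taken in electronic energy above the separated molecules at ωB97M-V/def2-TZVP//B3LYP-D3(BJ)/def2-SVP in the gas phase, came out 0.1 kcal/mol too large, which counts as a hit. For the pair itself, the barrier in electronic energy above the separated molecules at ωB97M-V/def2-TZVP//B3LYP-D3(BJ)/def2-SVP in the gas phase of the fluoro member lies 2.9 kcal/mol above that of the methyl member.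

What do the two transition states look like, atom by atom? The bond orders are of Wiberg's kind, in the IAO basis and the charges are IAO charges, at B3LYP-D3(BJ)/def2-SVP. C1 is bonded to C6, and that neighbour is the place to begin. At this atom, the charge on C6 at the transition state of the fluoro member, -0.17 e, is more negative than that at the transition state of the methyl member, -0.14 e. What of the two new bonds, C8-C9 and C6-O4, and the atoms they join? The two members are about the same in the C8-C9 distance, the C6-O4 distance, the charge on C8, the charge on C9 and the charge on O4, all at the transition state. How far along the path do the two structures stand? The transition state is central in both members.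

The step ends in the ring as drawn, and there the reaction energy in electronic energy between the separate, relaxed molecules of the two sides at ωB97M-V/def2-TZVP//B3LYP-D3(BJ)/def2-SVP in the gas phase for the methyl member, -29.1 kcal/mol, is lower than that for the fluoro member, -27.4 kcal/mol. The calculation that supplied the geometries has its own pair of barriers: the barrier in electronic energy above the separated molecules at B3LYP-D3(BJ)/def2-SVP in the gas phase for the fluoro member, 20.0 kcal/mol, is higher than that for the methyl member, 16.7 kcal/mol.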